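Look at the bonds that have to be made and broken in `[N-:4]=[N+:6]=[O:7].C[Si](C)(C)O[CH:8]=[CH2:9]>>C[Si](C)(C)O[C@@H:8]1[N:4]=[N:6][O:7][CH2:9]1`. The step drawn here, read from left to right, is a 1,3-dipolar cycloaddition of nitrous oxide to an alkene. What do you have on the left? One molecule is nitrous oxide, a chain of three atoms, N4, N6 and O7, with N6 in the middle; as drawn, N4 carries the formal negative charge and N6 the formal positive one. The other is trimethylsilyl vinyl ether, with a carbon-carbon double bond between C8 and C9: C8 bears one hydrogen and the oxygen of the trimethylsilyloxy group, and C9 is a methylene end. Which bonds are new? You make two: O7-C9 forms and N4-C8 forms. Which drawn double bonds give way? C9-C8 drops to a single bond, and O7-N6 drops to a single bond. What stands on the right? You get an uncharged five-membered ring, in which N6 is bonded to N4 and O7. C8 now has four different partners, namely hydrogen, the silyloxy oxygen, N4 and C9, and it is drawn with one fixed configuration. The structures are the gas-phase ones throughout, and a solvent model is laid on them in single-point calculations; as its zero a barrier has the separated molecules; the barriers told here are electronic energies, all at B3LYP-D3(BJ)/def2-SVP. This step has a barrier of 25.6 kcal/mol in a conductor-like polarizable continuum model of acetonitrile and one of 23.4 kcal/mol in the SMD (solvation model based on density) continuum model of acetonitrile; that makes a shift of -2.2 kcal/mol. Looking at all 284 counted steps of this class, eight of ten shifts lie from -1.9 kcal/mol to -1.2 kcal/mol, around a median of -1.5 kcal/mol; this step belongs to those counted and lies below that span. Turning to a further step of this class, the barrier in the SMD model of acetonitrile is estimated as the one in the conductor-like model of acetonitrile less 1.5 kcal/mol; the margin on that is 0.4 kcal/mol (so far does the span reach from its median); the margin is as wide as the shift scatters in the class and says nothing of a model's accuracy. Worked through for this step, 25.6 kcal/mol less 1.5 kcal/mol equals 24.1 kcal/mol; the barrier computed in the SMD model of acetonitrile is 23.4 kcal/mol, and that leaves 0.7 kcal/mol, outside the margin; the barrier in the conductor-like model of acetonitrile, left as it is, lies 2.2 kcal/mol from the value computed in the SMD model of acetonitrile.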